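One dipole and one alkene can close a ring in four ways: how high does each of the four transition states stand above the separated pair? Let us write the molecules on the board. The dipole is `CC/[CH:8]=[N+:9](/C)[CH2-:5]`: C5 is a methylene end with the negative formal charge, N9 in the middle carries the positive charge and a methyl group, and C8 carries an ethyl group. The alkene is `C/[CH:2]=[CH:1]/OC(F)(F)F`, with the trifluoromethoxy group on C1 and a methyl group on C2. Each end of the dipole has to bond to one alkene carbon, and that gives us two pairings.

We write one pairing out as `CC/[CH:8]=[N+:9](/C)[CH2-:5].C/[CH:2]=[CH:1]/OC(F)(F)F>>CC[C@H:8]1[N:9](C)[CH2:5][C@H:2](C)[C@H:1]1OC(F)(F)F`. Here C8-C1 and C5-C2 form. Path 3 and path 4 both make these bonds: path 3 is endo and ends at `CC[C@@H]1[C@H](OC(F)(F)F)[C@@H](C)CN1C`, and path 4 is exo and ends at `CC[C@H]1[C@H](OC(F)(F)F)[C@@H](C)CN1C`. The other pairing is `CC/[CH:8]=[N+:9](/C)[CH2-:5].C/[CH:2]=[CH:1]/OC(F)(F)F>>CC[C@@H:8]1[N:9](C)[CH2:5][C@@H:1](OC(F)(F)F)[C@@H:2]1C`, where C8-C2 and C5-C1 form. Path 2 is exo and ends at `CC[C@H:8]1[C@@H:2](C)[C@H:1](OC(F)(F)F)[CH2:5][N:9]1C`, and path 1 is endo and ends at `CC[C@H:8]1[C@H:2](C)[C@@H:1](OC(F)(F)F)[CH2:5][N:9]1C`. Endo and exo go by the alkene's methyl group here, and not by its ether group. In all four drawings C8-N9 drops to a single bond, and so does C1-C2. At each transition state the reacting atoms form a ring of five atoms.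

Three things are open. How far have the new bonds come at each transition state? Does one of the two run ahead of the other? Can we name one path with the smallest barrier?

For the bonds we keep one convention: bond orders are Wiberg bond orders in the IAO basis, at B3LYP-D3(BJ)/def2-SVP. Along the endo route that joins C8 to C1, C8-C1 has made 23% of its change in bond order at the transition state of path 3, and C5-C2 has made 26% of its change in bond order. Along the exo route that joins C8 to C2, C8-C2 has made 23% of its change in bond order at the transition state of path 2, and C5-C1 has made 25% of its change in bond order. Along the exo route that joins C8 to C1, C8-C1 has made 23% of its change in bond order at the transition state of path 4, and C5-C2 has made 22% of its change in bond order. Along the endo route that joins C8 to C2, C8-C2 has made 23% of its change in bond order at the transition state of path 1, and C5-C1 has made 22% of its change in bond order.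

We turn to the heights, and unless something else is named, an energy here is an electronic energy at ωB97M-V/def2-TZVP on geometries from B3LYP-D3(BJ)/def2-SVP in the gas phase and a barrier is counted from the separated molecules. The endo route that joins C8 to C1 comes to a 3.3 kcal/mol barrier in electronic energy above the separated molecules at ωB97M-V/def2-TZVP//B3LYP-D3(BJ)/def2-SVP in the gas phase on path 3. The exo route that joins C8 to C2 has a 2.4 kcal/mol barrier in electronic energy above the separated molecules at ωB97M-V/def2-TZVP//B3LYP-D3(BJ)/def2-SVP in the gas phase on path 2. The exo route that joins C8 to C1 shows a 0.7 kcal/mol barrier in electronic energy above the separated molecules at ωB97M-V/def2-TZVP//B3LYP-D3(BJ)/def2-SVP in the gas phase on path 4. The endo route that joins C8 to C2 has a 1.6 kcal/mol barrier in electronic energy above the separated molecules at ωB97M-V/def2-TZVP//B3LYP-D3(BJ)/def2-SVP in the gas phase on path 1.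

Now we set path 4 beside path 1, and the barrier in electronic energy above the separated molecules at ωB97M-V/def2-TZVP//B3LYP-D3(BJ)/def2-SVP in the gas phase of path 1 and that of path 4 lie 0.9 kcal/mol apart, which counts as about the same. Path 4 and path 1 lie too close to name a winner. With path 2 beside path 4, the barrier in electronic energy above the separated molecules at ωB97M-V/def2-TZVP//B3LYP-D3(BJ)/def2-SVP in the gas phase on path 2, 2.4 kcal/mol, is higher than that on path 4, 0.7 kcal/mol. With path 1 beside path 3, the barrier in electronic energy above the separated molecules at ωB97M-V/def2-TZVP//B3LYP-D3(BJ)/def2-SVP in the gas phase on path 1, 1.6 kcal/mol, is lower than that on path 3, 3.3 kcal/mol. Over the four paths the calculation has a range of 2.6 kcal/mol between the lowest and the highest value of the barrier in electronic energy above the separated molecules at ωB97M-V/def2-TZVP//B3LYP-D3(BJ)/def2-SVP in the gas phase in the series.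

What of the transition states themselves? How far along the path do they stand? In the calculation, the transition state is early in all four paths. And the two new bonds at each saddle point? For the pairing with C8-C1, at the transition state of path 3, C5-C2 and C8-C1 are about equally far along, and C8-C1 and C5-C2 are about equally far along at the transition state of path 4. For the pairing with C8-C2, at the transition state of path 2, C5-C1 and C8-C2 are about equally far along, and at the transition state of path 1, C8-C2 and C5-C1 are about equally far along. The optimised structures of the one pairing show a synchronicity of 0.93 at the transition state of path 3 and a synchronicity of 0.99 at the transition state of path 4. Those of the other pairing show a synchronicity of 0.95 at the transition state of path 2 and a synchronicity of 0.97 at the transition state of path 1.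

The calculation also holds a -2.8 kcal/mol barrier in electronic energy above the separated molecules at B3LYP-D3(BJ)/def2-SVP in the gas phase on path 4. Next comes a -2.0 kcal/mol barrier in electronic energy above the separated molecules at B3LYP-D3(BJ)/def2-SVP in the gas phase on path 1.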